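`C/[CH:6]=[CH:8]/N.[H]/N=[CH:7]/[O:1]N`

The bonds to make and break lie among C6, C8, C7 and O1 in `C/[CH:6]=[CH:8]/N.[H]/N=[CH:7]/[O:1]N>>[H]/N=[CH:7]/[CH:8](N)[CH:6](C)[O:1]N`. This step is classed by the bonds that change in it: a carbon-carbon bond forms, a carbon-oxygen bond forms, a carbon-oxygen bond breaks and a carbon-carbon double bond becomes a single bond; the other members are steps that start from two molecules, taken from a public data set and computed anew, that share this pattern. For the class it counts which bonds change and which of them share an atom, nothing else in the molecules; no member has more than 10 non-hydrogen atoms.

The alkene `C/[CH:6]=[CH:8]/N` has its double bond between C6 and C8. C8 bears an amino group and one hydrogen; C6 bears a methyl group and one hydrogen. The other molecule, `[H]/N=[CH:7]/[O:1]N`, has C7 at its centre: C7 carries one hydrogen, a double bond to a nitrogen with a hydrogen of its own, and a single bond to O1. O1 is bonded on its other side to the nitrogen of an amino group, so this oxygen stands between C7 and a nitrogen.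

Two molecules go in and one comes out. C7-O1 breaks, and each of its two atoms takes a new partner on the alkene: C8-C7 forms at the carbon with the amino group, C6-O1 forms at the carbon with the methyl group, and C8-C6 drops to a single bond. The reacting atoms form a ring of four atoms at the saddle point. The product `[H]/N=[CH:7]/[CH:8](N)[CH:6](C)[O:1]N` is an open chain: C8 now bears the imine carbon C7 next to its amino group, and C6 bears O1 next to its methyl group.

Electronic energies in the gas phase, barriers from the separated molecules; both levels on geometries from B3LYP-D3(BJ)/def2-SVP. The barrier of this step: 57.9 kcal/mol at B3LYP-D3(BJ)/def2-SVP; 63.6 kcal/mol at ωB97M-V/def2-TZVP; the move, +5.7 kcal/mol. The class's own record, 179 steps computed alike: a median move of +5.3 kcal/mol, eight of ten from +2.7 kcal/mol to +9.2 kcal/mol: this step lies inside that span. For a next step of this class computed alike, add the class's median to its barrier at B3LYP-D3(BJ)/def2-SVP and allow 3.9 kcal/mol either way for the barrier at ωB97M-V/def2-TZVP: it held in eight of ten or more of these steps. 5.7 kcal/mol is this step's miss with nothing added, 0.4 kcal/mol its miss with the median added (57.9 kcal/mol gives 63.2 kcal/mol, against 63.6 kcal/mol at ωB97M-V/def2-TZVP); the second is within the allowance. This step is itself among the 179 steps counted.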